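Question: follow the addition of `O=[C:3]=[CH2:1]` to `[H]/[O+]=[N:5]\[NH:6][O-:4]`, which gives `O=[C:3]1[O:4][NH:6][N:5](O)[CH2:1]1`, along its computed path, and state how high the barrier is and where on the path it lies.

Two bonds have to be made. C3-O4 forms between the central carbon of the first partner and the negatively charged oxygen of the second. C1-N5 forms between the methylene carbon and the nitrogen that carries the protonated oxygen. As drawn, no bond breaks. C1-C3 is a double bond in the reactant and drops to a single bond in the product, as does the double bond between N5 and the protonated oxygen. N5 stays joined to N6, and N6 stays joined to O4. C1, C3, O4, N6 and N5 therefore close a ring, and the product as drawn is a five-membered ring with the carbonyl oxygen on C3 and a hydroxyl group on N5. At the transition state the reacting atoms form a ring of five atoms as well.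

Three things are open. How high does the energy go? Where on the way does the top lie? How far have the two new bonds come at the stations passed on the way?

Two conventions are needed for the walk along the path. On the energies, barriers are counted from the complex of the two partners; unless something else is named they are given in electronic energy, in the gas phase, at B3LYP-D3(BJ)/def2-SVP. On the bonds, by bond order is meant the Wiberg bond order in the IAO basis, by charge the IAO charge.

Start at the reactant end and look at the two gaps that have to close, the one from C3 to O4 and the one from C1 to N5. In the calculation, at 4% of the stretch of the path in which the bonds change the electronic energy at B3LYP-D3(BJ)/def2-SVP in the gas phase is 19.6 kcal/mol above the complex of the two partners, with C3-O4 at 2.19 Å (bond order 0.12), C1-N5 at 2.61 Å (0.06).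

The next thing to look for is the top of the profile. Its place is quickly given: the transition state comes at 37% of the stretch of the path in which the bonds change. On the character of this saddle point, judged by how far the bond changes have come, the transition state is early. The atoms stand there as follows: at 37% of the stretch of the path in which the bonds change the electronic energy at B3LYP-D3(BJ)/def2-SVP in the gas phase is 29.3 kcal/mol above the complex of the two partners, with C3-O4 at 1.78 Å (bond order 0.47), C1-N5 at 2.37 Å (0.30).

Does the profile hold a second hump or a resting place between the two ends? According to the computed profile, the path has a single stage.

How do the two new bonds progress within this stage? For the carbon-oxygen contact, C3-O4 is half changed at 41% of the stretch of the path in which the bonds change. For the carbon-nitrogen contact, C1-N5 is half changed at 52% of that stretch.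

Now go beyond the top, toward the product end, and look again at the same two distances and their bond orders. There, at 73% of the stretch of the path in which the bonds change the electronic energy at B3LYP-D3(BJ)/def2-SVP in the gas phase is 12.6 kcal/mol above the complex of the two partners, with C3-O4 at 1.43 Å (bond order 0.93), C1-N5 at 2.01 Å (0.73).

What remains is the height of the barrier, stated as the answer. The geometry optimisation and its path yield a 29.3 kcal/mol barrier in electronic energy above the complex of the two partners at B3LYP-D3(BJ)/def2-SVP in the gas phase. A single-point energy on the same geometries gives a 32.4 kcal/mol barrier in electronic energy above the complex of the two partners at ωB97M-V/def2-TZVP//B3LYP-D3(BJ)/def2-SVP in the gas phase.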